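`O=C(C(F)(F)F)[C:2]#[N+:6][S-:9].CC[C:8]#[C:3]C(=O)OC`

To the forecaster, the trifluoroacetyl group on C2 should catch your eye at once in this reaction: `O=C(C(F)(F)F)[C:2]#[N+:6][S-:9].CC[C:8]#[C:3]C(=O)OC>>CC[c:8]1[c:2](C(=O)C(F)(F)F)[n:6][s:9][c:3]1C(=O)OC`.

The step drawn here, read from left to right, is a 1,3-dipolar cycloaddition of a nitrile sulfide to an alkyne.

Partner A is `O=C([C:2]#[N+:6][S-:9])C(F)(F)F`, which bears C2, N6 and S9, and partner B is `CC[C:8]#[C:3]C(=O)OC`, which bears C3 and C8.

Read the drawing with me. In partner A, C2 carries that trifluoroacetyl group, and a triple bond joins it to N6, which carries S9. In partner B, a triple bond joins C8 to C3. C8 carries an ethyl group and C3 carries an ester group. Two bonds form, C2-C8 and S9-C3. The product holds a five-membered ring.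

What did the forecaster make of that group on C2? It reasoned that the group would pull electron density away from the dipole carbon and lower the orbitals of the dipole. The forecaster judged that the ester group would leave the alkyne electron-poor too, and that the orbital gap would be less small than in a polar pairing. Then what of the barrier? The forecaster reasoned that nitrile sulfides were fragile dipoles of high energy with little to lose in distortion. It expected such a dipole to hold the barrier down despite that gap.

And the lengths at the transition state? The forecaster expected the two forming bonds to differ. It reasoned that sulfur made longer bonds than carbon. It argued that C2 would be the more activated site and, mistakenly, that the ethyl group would make C8 a mild donor, when C8, β to the ester group, is in fact the electrophilic end of the alkyne. It expected C2-C8 to be the shorter of the two and S9-C3 the longer.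

How far along should the saddle point be? The forecaster reasoned that a reactive dipole and a strongly exothermic reaction should rule out a late transition state. It judged that both bonds would already be developing clearly. It concluded that the transition state would be central.

Now the calculation. How many stages does the path have? The path has a single stage. How high is the climb to its saddle point? What follows is electronic energy at PBE0-D3(BJ)/def2-TZVP on geometries from B3LYP-D3(BJ)/def2-SVP in the gas phase wherever nothing else is named, with each barrier counted from the separated molecules. On the geometries optimised at B3LYP-D3(BJ)/def2-SVP, the saddle point's and those of the minima on both sides, the barrier in electronic energy above the separated molecules in the gas phase comes to 3.5 kcal/mol at B3LYP-D3(BJ)/def2-SVP, 6.7 kcal/mol at M06-2X/6-31G(d), 3.4 kcal/mol at PBE0-D3(BJ)/def2-SVP, 7.3 kcal/mol at ωB97M-V/def2-TZVP and 5.7 kcal/mol at PBE0-D3(BJ)/def2-TZVP. The blind forecast of 13.0 kcal/mol for the barrier in electronic energy above the separated molecules at PBE0-D3(BJ)/def2-TZVP//B3LYP-D3(BJ)/def2-SVP in the gas phase came out 7.3 kcal/mol too high.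

Where does the path come out? The step has a reaction energy in electronic energy between the separate, relaxed molecules of the two sides at PBE0-D3(BJ)/def2-TZVP//B3LYP-D3(BJ)/def2-SVP in the gas phase that comes to -97.2 kcal/mol.

What does the saddle point cost each partner? The electronic distortion energy of partner B at B3LYP-D3(BJ)/def2-SVP in the gas phase, 8.6 kcal/mol, is smaller than that of partner A, 10.6 kcal/mol. What do the two get from each other? The calculation finds an electronic interaction energy of -15.8 kcal/mol between the two distorted partners at the transition state at B3LYP-D3(BJ)/def2-SVP in the gas phase.

Now the frontier orbitals. Here you have the HOMO of partner A at -7.2 eV at B3LYP-D3(BJ)/def2-SVP and the LUMO of partner A at -3.6 eV at B3LYP-D3(BJ)/def2-SVP. Beside them stand the HOMO of partner B at -7.4 eV at B3LYP-D3(BJ)/def2-SVP and the LUMO of partner B at -1.0 eV at B3LYP-D3(BJ)/def2-SVP. The gap from the HOMO of partner A to the LUMO of partner B at B3LYP-D3(BJ)/def2-SVP, 6.2 eV, is larger than the gap from the HOMO of partner B to the LUMO of partner A at B3LYP-D3(BJ)/def2-SVP, 3.7 eV.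

Turn to the geometry, and take the carbon side. Look at the finished ring and you have C2-C8 measuring 1.45 Å at the product end of the path. Walk back along the path and you meet C2-C8 measuring 2.50 Å at the transition state. The forecast of 2.25 Å for C2-C8 came out 0.25 Å too short.

Now the sulfur side. Here you get S9-C3 measuring 1.74 Å at the product end of the path, and back along the path you meet S9-C3 measuring 2.67 Å at the transition state. The forecast of 2.45 Å for S9-C3 came out 0.22 Å too short.

How far have the bonds come? The bond orders are of Wiberg's kind, in the IAO basis and the charges are IAO charges, at B3LYP-D3(BJ)/def2-SVP. Take the charge to begin with. Partner A has given up 0.04 e of charge at the transition state, and partner B has taken up 0.04 e of charge at the transition state.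

Now the bonds that form. The bond order of C2-C8 at the transition state, 0.17, and that of S9-C3, 0.18, are about the same. The two drawn triple bonds show a C2-N6 bond order of 2.09 at the transition state and a C8-C3 bond order of 2.54. What does that come to as progress? C2-C8 has covered 14% of the way to its product bond order, and S9-C3 has covered 16% of the way to its product bond order. On average the two forming bonds stand at 15% of their change in bond order. The blind forecast that the transition state would be central does not hold: the transition state is early.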